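The carbon and oxygen whose bonds change carry their atom labels in the reaction as drawn: `C[C@@H](O)C[CH2:8][OH:3]>>C[C@@H](O)C[CH:8]=[O:3].[H][H]`. The bonds that change in this step: a hydrogen-hydrogen bond forms, a carbon-hydrogen bond breaks, a hydrogen-oxygen bond breaks and a carbon-oxygen single bond becomes a double bond; the members of its class, steps that start from one molecule, drawn from two public data sets and recomputed here, share this pattern. Of a structure only the changing bonds, and which of them have an atom in common, decide on membership; 9 non-hydrogen atoms is the largest member's size. The reactant is a diol, a chain of four carbons with one stereocentre, the carbon that bears a methyl group and a hydroxyl group. A methylene group links that stereocentre to C8, the end of the chain. C8 carries O3, H8 and a second hydrogen, and O3 carries H3, a primary alcohol as drawn. Both hydrogens that leave belong to this one end of the molecule: H8 stands on the carbon, H3 on the oxygen bonded to it, and the two sit on neighbouring atoms. C8-H8 breaks, O3-H3 breaks, H8-H3 forms between those two hydrogens, and C8-O3 rises to a double bond. At the saddle point the reacting atoms C8, H8, H3 and O3 form a ring of four atoms. One molecule gives two. The first product is dihydrogen, made up of H8 and H3 alone. The second is an aldehyde: C8 now bears a double bond to O3 and keeps one hydrogen, and O3 bears no hydrogen. Both barriers count from the minimum at the reactant end of the path, at B3LYP-D3(BJ)/def2-SVP, with geometries and harmonic frequencies of that level, as an ideal gas at 298.15 K and 1 atm; in this class one molecule passes through the saddle point. To reach a free energy of activation the electronic barrier is corrected for zero-point energy, for thermal enthalpy and, through minus the temperature times its change, for entropy. A correction of -5.5 kcal/mol leads from this step's barrier of 85.4 kcal/mol in electronic energy to 79.9 kcal/mol in free energy. Four in five of 102 counted steps of the class show a correction from -6.9 kcal/mol to -5.4 kcal/mol, median -5.9 kcal/mol; this step's correction lies inside that range. The rule to carry over: electronic barrier less 5.9 kcal/mol gives the barrier in free energy, within 1.0 kcal/mol for at least four in five counted steps. Tried on this step: 85.4 kcal/mol with 5.9 kcal/mol taken off comes to 79.5 kcal/mol; the calculation gives 79.9 kcal/mol: 0.4 kcal/mol off, inside the margin.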